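Student: People quote several barriers for one saddle point, so which number is "the barrier" of this step?

Tutor: Let us begin with the reaction as drawn, `CO[c:7]1[cH:1][cH:4]o[cH:8]1.Clc1ccccc1[CH:2]=[O:5]>>CO[C:7]1=[CH:1][C@H:4]2O[C@@H:8]1[C@H:2](c1ccccc1Cl)[O:5]2`, and with the bonds that have to be made and broken. Two bonds form, C8-C2 and C4-O5, and none breaks outright. In the same step, C2-O5 drops to a single bond, C8-C7 drops to a single bond, C1-C4 drops to a single bond, and C7-C1 rises to a double bond. Now read the partners. The five-membered ring holds one oxygen, C8 and C4 are the two carbons joined to that oxygen, and C7 bears the methoxy group. C2 is the aldehyde carbon, O5 is its oxygen, and C2 also bears a benzene ring with a chlorine next to the point of attachment. The new ring runs through C8, C7, C1, C4, O5 and C2, so the product holds a six-membered ring, with the old ring oxygen bridging C4 and C8.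

The step drawn here, read from left to right, is a hetero-Diels-Alder reaction of a diene with a heterodienophile.

Your question now breaks into smaller ones. How high does the saddle point stand above the two separated molecules? How far does that height move when other levels of theory are applied to the same structures? Does a continuum solvent move it? And where does the step end?

A barrier comes with four labels: its kind of energy, its zero, its level and its medium. Let us fix them here: what follows is electronic energy at ωB97M-V/def2-TZVP on geometries from B3LYP-D3(BJ)/def2-SVP in the gas phase, with each barrier counted from the separated molecules, wherever nothing else is named. This step's numbers are for its exo transition state, which lies above the endo one. For this saddle point the calculation gives a barrier of 18.1 kcal/mol at ωB97M-V/def2-TZVP//B3LYP-D3(BJ)/def2-SVP in the gas phase, in electronic energy, above the separated molecules. That figure is our reference.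

Now turn to the level of theory. Level after level on the same structures (the saddle point and the minima on both sides, from B3LYP-D3(BJ)/def2-SVP), the barrier in electronic energy above the separated molecules in the gas phase reads 17.3 kcal/mol at B3LYP-D3(BJ)/def2-SVP, 16.2 kcal/mol at B3LYP-D3(BJ)/6-31G(d), 18.1 kcal/mol at M06-2X/6-311+G(d,p), 18.0 kcal/mol at ωB97X-D/def2-SVP and 18.1 kcal/mol at ωB97M-V/def2-TZVP. Two of those values can also be read as shifts. Take the first pair: from B3LYP-D3(BJ)/def2-SVP to M06-2X/6-311+G(d,p)//B3LYP-D3(BJ)/def2-SVP the barrier, counted from the separated molecules, moves by 0.8 kcal/mol: the two values count as about the same; both barriers are in electronic energy in the gas phase. Then take the second: from B3LYP-D3(BJ)/def2-SVP to ωB97X-D/def2-SVP//B3LYP-D3(BJ)/def2-SVP the barrier, counted from the separated molecules, moves by 0.7 kcal/mol: the two values count as about the same; both barriers are in electronic energy in the gas phase.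

Last comes the continuum solvent, with two models for each of two solvents. Going from the gas phase to a conductor-like polarizable continuum model of acetonitrile at B3LYP-D3(BJ)/def2-SVP, in electronic energy, moves the barrier, counted from the separated molecules, by 0.3 kcal/mol: the two values count as about the same, and going from the gas phase to the SMD (solvation model based on density) continuum model of acetonitrile at B3LYP-D3(BJ)/def2-SVP, in electronic energy, moves the barrier, counted from the separated molecules, by 0.5 kcal/mol: the two values count as about the same. The second solvent receives the same treatment. Going from the gas phase to a conductor-like polarizable continuum model of toluene at B3LYP-D3(BJ)/def2-SVP, in electronic energy, moves the barrier, counted from the separated molecules, by 0.1 kcal/mol: the two values count as about the same, and going from the gas phase to the SMD (solvation model based on density) continuum model of toluene at B3LYP-D3(BJ)/def2-SVP, in electronic energy, moves the barrier, counted from the separated molecules, by 0.3 kcal/mol: the two values count as about the same.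

That leaves the question of where the step leads.

The step has a reaction energy of 11.4 kcal/mol at B3LYP-D3(BJ)/def2-SVP in the gas phase, in electronic energy, between the minima at the two ends of the path.

It also has a reaction energy of 3.9 kcal/mol at ωB97M-V/def2-TZVP//B3LYP-D3(BJ)/def2-SVP in the gas phase, in electronic energy, between the minima at the two ends of the path.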